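`C[Si](C)(C)CC[CH2:3][c:9]1[n:4][o:8][c:2](=O)[o:1]1`

A three-carbon chain capped by a trimethylsilyl group sits on the ring carbon C9, and a carbonyl oxygen sits on the ring carbon C2: `C[Si](C)(C)CC[CH2:3][c:9]1[n:4][o:8][c:2](=O)[o:1]1>>C[Si](C)(C)CC[CH2:3][N:4]=[C:9]=[O:1].O=[C:2]=[O:8]`. As drawn, from left to right, this step is a loss of carbon dioxide from a dioxazolone to an isocyanate (the Lossen type).

The reactant `C[Si](C)(C)CC[CH2:3][c:9]1[n:4][o:8][c:2](=O)[o:1]1` contains a five-membered ring made up of C9, N4, O8, C2 and O1. Within that ring, C9 is bonded to N4 and O1, C2 is bonded to O8 and O1, and N4 and O8 are bonded to each other. Neither N4 nor O8 carries a substituent. C3, the methylene carbon at the ring end of the chain, is bonded to C9 and carries two hydrogens. Two methylene groups separate C3 from the silicon atom. The product side holds two separate molecules. In the isocyanate `C[Si](C)(C)CC[CH2:3][N:4]=[C:9]=[O:1]`, the chain ends at N4, which is joined to C9, and C9 is joined to O1. In carbon dioxide `O=[C:2]=[O:8]`, C2 stands between O8 and the former carbonyl oxygen. C3-N4 is a new bond: C3 passes from C9 to N4. Three bonds break: C3-C9, N4-O8 and C2-O1. C9-O1 rises to a double bond in the isocyanate. O8-C2 rises to a double bond in carbon dioxide.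

By reaction energy is meant the difference between the separate, relaxed molecules of the two sides; all energies are electronic energies in the gas phase; the two levels differ in how the energy is computed, not in the structures: the geometries are those of B3LYP-D3(BJ)/def2-SVP. The reaction energy of this step is -43.8 kcal/mol at B3LYP/def2-SVP, -39.0 kcal/mol at B3LYP-D3(BJ)/def2-SVP: a shift of +4.8 kcal/mol. Among the 256 steps counted for this class, the median shift is +3.5 kcal/mol, with eight of ten between +3.2 kcal/mol and +4.2 kcal/mol; among those counted, this step lies over that span. On a further step of the class, its reaction energy at B3LYP/def2-SVP plus 3.5 kcal/mol stands for the one at B3LYP-D3(BJ)/def2-SVP, allowing 0.7 kcal/mol (how far that span reaches from its median); what the margin covers is the shift's spread among the counted steps, not the error of either level. On this step: -43.8 kcal/mol plus 3.5 kcal/mol gives -40.3 kcal/mol, against -39.0 kcal/mol at B3LYP-D3(BJ)/def2-SVP; the difference, 1.3 kcal/mol, is outside the margin.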